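The reactant end of the path holds two separate molecules. One is the nitrone `C/[N+:6]([O-:7])=[CH:2]/c1cccc(Cl)c1`: C2 carries a hydrogen and the chlorophenyl ring and is double-bonded to N6, N6 carries a methyl group and a formal positive charge, and O7, bonded to N6, carries a formal negative charge. The other is the alkyne `CC(=O)[C:4]#[CH:1]`: C1 is the terminal carbon with its hydrogen, and C4 bears the acetyl group. C1 and C4 are the two ends of the triple bond.

The change as drawn is `C/[N+:6]([O-:7])=[CH:2]/c1cccc(Cl)c1.CC(=O)[C:4]#[CH:1]>>CC(=O)[C:4]1=[CH:1][C@@H:2](c2cccc(Cl)c2)[N:6](C)[O:7]1`.

The step drawn here, read from left to right, is a 1,3-dipolar cycloaddition of a nitrone to an alkyne.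

Two bonds form, C2-C1 and O7-C4. The alkyne has two different ends, so the drawing fixes one of two pairings: C2 goes to C1, and O7 goes to the carbon that bears the acetyl group. The product `CC(=O)[C:4]1=[CH:1][C@@H:2](c2cccc(Cl)c2)[N:6](C)[O:7]1` holds a five-membered ring, and read around that ring the atoms run O7, N6, C2, C1, C4. In the same step C2-N6 drops to a single bond, and C1-C4, drawn triple in the alkyne, is drawn double in the ring. N6 ends with three single bonds, to the methyl group, to C2 and to O7, and the drawn product shows no formal charges. C2 becomes a stereocentre, with its hydrogen, the chlorophenyl ring, N6 and C1 around it.

For all that comes next, the level is B3LYP-D3(BJ)/def2-SVP in the gas phase, the energies are given in electronic energy and a barrier is counted from the complex of the two partners, unless something else is named. Likewise, the charges are IAO charges and the bond orders are of Wiberg's kind, in the IAO basis.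

The pairs to look at are C2 with C1 and O7 with C4. At 3% of the stretch of the path in which the bonds change, the electronic energy at B3LYP-D3(BJ)/def2-SVP in the gas phase is 9.0 kcal/mol above the complex of the two partners, with C2-C1 at 2.58 Å (bond order 0.07), O7-C4 at 2.54 Å (0.05).

Where does the transition state lie? 40% of the stretch of the path in which the bonds change lies before the transition state. That saddle point corresponds to a barrier of 18.3 kcal/mol in electronic energy above the complex of the two partners at B3LYP-D3(BJ)/def2-SVP in the gas phase. Beside it stands a barrier of 19.3 kcal/mol in electronic energy above the complex of the two partners at ωB97M-V/def2-TZVP//B3LYP-D3(BJ)/def2-SVP in the gas phase.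

How far have the bond changes come at the transition state? Judged by how far the bond changes have come at the transition state, 34% on average (under 40% early, over 60% late), the transition state is early; the per cent of the stretch says where it lies on the way, which is another measure.

Which of the two new bonds has come further there? At the transition state, O7-C4 is less advanced than C2-C1.

Do the two new bonds change together or one after the other? Along the path O7-C4 lags behind C2-C1. On the scale of the path, C2-C1 is half changed at 44% of the stretch of the path in which the bonds change, and O7-C4 is half changed at 63% of that stretch. As for its overall form, the path runs in one stage.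

Past the saddle point, the same two pairs, C2 with C1 and O7 with C4, are the ones to read. At 48% of the stretch of the path in which the bonds change, the electronic energy at B3LYP-D3(BJ)/def2-SVP in the gas phase is 16.8 kcal/mol above the complex of the two partners, with C2-C1 at 1.91 Å (bond order 0.58), O7-C4 at 2.14 Å (0.36). At 48% of that stretch the path is not yet at its end: the energy there lies 52.4 kcal/mol above the minimum at the product end of the path. The calculation gives a reaction energy of -35.6 kcal/mol in electronic energy between the minima at the two ends of the path at B3LYP-D3(BJ)/def2-SVP in the gas phase.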